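`CC(=O)[C:8](C)=[N+:4]=[N-:3].FC(F)[C:5]#[CH:6]`

The group on C5 is the one thing changed here, and four are tried: difluoromethyl, cyanomethyl, (methoxycarbonyl)methyl and 4-pyridyl. The reaction is the same each time, and the difluoromethyl member draws it plainly: `CC(=O)[C:8](C)=[N+:4]=[N-:3].FC(F)[C:5]#[CH:6]>>CC(=O)[C@:8]1(C)[N:4]=[N:3][CH:6]=[C:5]1C(F)F`. The diazo ketone `CC(=O)C(C)=[N+]=[N-]` stays fixed, and the alkyne partner is swapped through `C#CC(F)F`, `C#CCC#N`, `C#CCC(=O)OC` and `C#Cc1ccncc1`.

Two bonds form, C8-C5 and N3-C6, and the reacting atoms make a ring of five atoms at the transition state. C8-N4 drops to a single bond. C5-C6 is a triple bond in the alkyne and a double bond in the ring.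

The varied group sits directly on C5, the alkyne carbon that bonds to C8. The other alkyne carbon, C6, carries a hydrogen and bonds to N3. As drawn, the members fall into two sets. In three of them a saturated carbon stands on C5: it carries two fluorines in the difluoromethyl member, and it is a methylene holding the cyano group or the ester group in the cyanomethyl and (methoxycarbonyl)methyl members. In the 4-pyridyl member a ring carbon stands on C5.

Two things are open. How high is the climb for each group, and which other quantity changes with it from one member to the next?

A word on the energies: the setting, unless another is named: electronic energy, ωB97M-V/def2-TZVP//B3LYP-D3(BJ)/def2-SVP, the gas phase, with a barrier measured from the separated molecules. Two of the saturated-carbon members come up now: the barrier in electronic energy above the separated molecules at ωB97M-V/def2-TZVP//B3LYP-D3(BJ)/def2-SVP in the gas phase for the difluoromethyl member, 13.8 kcal/mol, is lower than that for the cyanomethyl member, 15.3 kcal/mol. The remaining pair puts the last of that set beside the 4-pyridyl member: the barrier in electronic energy above the separated molecules at ωB97M-V/def2-TZVP//B3LYP-D3(BJ)/def2-SVP in the gas phase for the 4-pyridyl member, 16.3 kcal/mol, is higher than that for the (methoxycarbonyl)methyl member, 14.5 kcal/mol. Across the four, the calculation shows a range of 2.5 kcal/mol between the lowest and the highest value of the barrier in electronic energy above the separated molecules at ωB97M-V/def2-TZVP//B3LYP-D3(BJ)/def2-SVP in the gas phase in the series.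

Now the reaction energies. In rising order of the reaction energy in electronic energy between the separate, relaxed molecules of the two sides at ωB97M-V/def2-TZVP//B3LYP-D3(BJ)/def2-SVP in the gas phase: the difluoromethyl member, -53.6 kcal/mol, and the (methoxycarbonyl)methyl member, -52.7 kcal/mol, and the cyanomethyl member, -52.6 kcal/mol, about the same; the 4-pyridyl member, -49.9 kcal/mol.

Next comes the geometry at the saddle point. For bonds and atoms, bond orders are Wiberg bond orders in the IAO basis and charges are IAO charges, at B3LYP-D3(BJ)/def2-SVP. The transition state is early in all four members. How long is the new bond to C5 in each member? In rising order of the length of C8-C5 at the transition state: the cyanomethyl member, 2.29 Å, and the difluoromethyl member, 2.29 Å, and the (methoxycarbonyl)methyl member, 2.30 Å, about the same; the 4-pyridyl member, 2.36 Å.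

The other new bond, N3-C6, comes next. The optimised structures have an N3-C6 distance of 2.20 Å at the transition state of the difluoromethyl member and an N3-C6 distance of 2.18 Å at the transition state of the cyanomethyl member. The remaining two have an N3-C6 distance of 2.16 Å at the transition state of the (methoxycarbonyl)methyl member and an N3-C6 distance of 2.08 Å at the transition state of the 4-pyridyl member.

Among the three members with a saturated carbon on C5, which of the two new bonds has come further? N3-C6 and C8-C5 are about equally far along at the transition state of the difluoromethyl member, and N3-C6 and C8-C5 are about equally far along at the transition state of the cyanomethyl member. For the third of the set, N3-C6 and C8-C5 are about equally far along at the transition state of the (methoxycarbonyl)methyl member.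

One quantity remains: the charge on the carbon that carries the varied group. In rising order of the charge on C5 at the transition state: the difluoromethyl member, -0.11 e; the 4-pyridyl member, -0.06 e, and the cyanomethyl member, -0.06 e, and the (methoxycarbonyl)methyl member, -0.05 e, about the same.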